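The problem as it is set: `N[O:5][CH3:4].C/[CH:3]=[CH:6]\N>>C[CH:3]([C@@H:6](N)[O:5]N)[CH3:4]`. How high is the barrier of this step, and how long are C4-C3, O5-C6 and C4-O5 at the transition state? On the convention of the answer: energies are given in electronic energy at B3LYP-D3/TZVP in the gas phase, unless something else is named, and a barrier is counted from the separate reactants, each as the data set optimised it on its own. The saddle point and the energies, at B3LYP-D3/TZVP, come from the RGD1 data set, which assigned the saddle point to this reaction with a trained classifier and reports no path followed from it at a DFT level; ours, on the data set's geometries, are the bond orders and charges, at B3LYP-D3(BJ)/def2-SVP.

What has to be known before anything else? Which bonds change. In the reactant `N[O:5][CH3:4]` the methyl carbon C4 is bonded to O5, and O5 carries an amino group. In the reactant `C/[CH:3]=[CH:6]\N` C3 and C6 are joined by a double bond, C3 bears a methyl group and C6 bears an amino group. In the product `C[CH:3]([C@@H:6](N)[O:5]N)[CH3:4]` C4 is bonded to C3 and O5 is bonded to C6. So C4-C3 forms, O5-C6 forms, C4-O5 breaks, and C6-C3 drops to a single bond. The four reacting atoms make a ring of four at the saddle point.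

How costly should such a ring be? The forecaster reasoned that a methyl group handed from oxygen to carbon within a four-membered ring would have to share its bonding electrons between two partners. It thought that the nitrogen lone pair of the alkene partner would push electron density onto C3, and that positive charge building at C6 would be steadied by the neighbouring amino group. It also thought that the amino group on O5 would weaken the carbon-oxygen bond to be broken. These helps were expected to ease the cost but to leave the barrier very high.

What does the calculation give for the climb? It gives a barrier in electronic energy at B3LYP-D3/TZVP in the gas phase (above the separate reactants, each as the data set optimised it on its own) that comes to 62.0 kcal/mol. On the barrier: the blind forecast of 52.0 kcal/mol for the barrier in electronic energy at B3LYP-D3/TZVP in the gas phase (above the separate reactants, each as the data set optimised it on its own) was 10.0 kcal/mol too low.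

What does the product side add? The calculation gives a reaction energy of -25.3 kcal/mol in electronic energy at B3LYP-D3/TZVP in the gas phase (between the molecules of the two sides, each as the data set optimised it on its own). For the way back it gives an 87.3 kcal/mol reverse barrier in electronic energy at B3LYP-D3/TZVP in the gas phase (above the product as the data set optimised it on its own).

Next, how long are the two new bonds at the saddle point? The forecaster expected the new carbon-carbon contact to be long, since it thought that the methyl group would be far from tetrahedral there. It expected the new oxygen-carbon contact to be somewhat shorter, though beyond an ordinary single bond. The calculated saddle point shows 2.29 Å for C4-C3 and 2.06 Å for O5-C6 and 2.08 Å for C4-O5 at the transition state. On the carbon-carbon distance: the forecast of 2.10 Å for C4-C3 was 0.19 Å too short. On the oxygen-carbon distance: the forecast of 2.02 Å for O5-C6 was 0.04 Å too short, which counts as a hit. For the two bonds at O5, O5-C6 at the transition state, 2.06 Å, and C4-O5, 2.08 Å, are about the same.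

A distance alone does not say how much bonding is present, and a sceptic asks for a second measure. On what that measure means: charges are IAO charges and bond orders are Wiberg bond orders in the IAO basis, at B3LYP-D3(BJ)/def2-SVP on the data set's geometries. For the two forming bonds, the bond order of O5-C6 at the transition state, 0.30, is smaller than that of C4-C3, 0.44. The breaking bond shows a bond order of 0.42 for C4-O5 at the transition state, and the former double bond shows a bond order of 1.37 for C6-C3. On how far each has come: C4-C3 stands at 44% of its change in bond order, O5-C6 stands at 32% of its change in bond order, and C4-O5 stands at 57% of its change in bond order. On the two bonds at O5: at the transition state, C4-O5 is further along than O5-C6. On the whole set: the three forming and breaking bonds have made 44% of their change in bond order on average at the transition state, and this is a central transition state. The calculation also gives a synchronicity of 0.86 at the transition state.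

Where does the charge sit in the ring? The calculation puts 0.09 e on C6 at the transition state and -0.19 e on C3 on the alkene carbons. On the other partner it puts -0.33 e on C4 and -0.41 e on O5.

The answer: a barrier of 62.0 kcal/mol in electronic energy at B3LYP-D3/TZVP in the gas phase (above the separate reactants, each as the data set optimised it on its own); C4-C3 at 2.29 Å and O5-C6 at 2.06 Å and C4-O5 at 2.08 Å at the transition state. A second calculation, at the more reliable ωB97M-V/def2-TZVP//B3LYP-D3(BJ)/def2-SVP and with each molecule at its lowest located minimum, gives this step a forward barrier of 73.8 kcal/mol.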